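`CC(C)(c1ccco1)[C:6]#[CH:1].C1CO[BH:5]O1>>CC(C)(c1ccco1)/[CH:6]=[CH:1]/[B:5]1OCCO1`

`CC(C)(C(F)(F)F)[C:6]#[CH:1].C1CO[BH:5]O1>>CC(C)(C(F)(F)F)/[CH:6]=[CH:1]/[B:5]1OCCO1`

The pair shown is made of two reactions of a single class: each time, from left to right as drawn, a hydroboration of an alkyne by a free monomeric borane, boron and hydrogen adding to one side over four centres.

Single change between the two: a 2-furyl group in the 2-furyl member, a trifluoromethyl group in the trifluoromethyl member. Left-hand side first. Each member has two molecules there, a terminal alkyne and the borane. In the alkyne, C1 is the end carbon and C1-C6 is a triple bond. C6 is bonded to a quaternary carbon that bears two methyl groups and the changed group. The borane is a five-membered ring of boron, two oxygens and two carbons. Its boron, B5, holds H5. Right-hand side: one molecule per member, an alkene. C1 carries the boron ring through B5, C6 carries the former H5, and C1-C6 is a double bond. Bond bookkeeping, good for both members: C1-B5 forms, C6-H5 forms, B5-H5 breaks. Now the changed group. On both sides of each reaction it stands on the quaternary carbon, and that carbon is bonded to C6. So the group is on none of C1, C6, B5 or H5; it is next to C6, with one carbon between them.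

Two reaction energies within 1.0 kcal/mol of each other are too close to call; otherwise the more negative one is named as the lower; the four reaction energies are computed at B3LYP-D3(BJ)/def2-SVP for the gas phase; either member's reaction energy is a difference between the separate, relaxed molecules of the two sides: right-hand side less left-hand side; structures are not part of the comparison: reactants and products are those of B3LYP-D3(BJ)/def2-SVP, and so are the harmonic frequencies; free energy is meant at 298.15 K, with each molecule as an ideal gas at 1 atm; two molecules end as one in both reactions: translation and rotation are given up for vibration, a loss of entropy that the free energy counts and the electronic energy does not.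

The reaction energies in electronic energy are -53.6 kcal/mol (the 2-furyl member) and -54.5 kcal/mol (the trifluoromethyl member); with a difference of 0.9 kcal/mol no lower member is named.

The 2-furyl member's reaction energy in free energy amounts to -38.1 kcal/mol, the trifluoromethyl member's to -39.2 kcal/mol: the trifluoromethyl member is lower in reaction energy by 1.1 kcal/mol.

The difference, the trifluoromethyl member's reaction energy less the 2-furyl member's, is what a formal exchange would cost or give: the trifluoromethyl member's reaction forwards together with the 2-furyl member's backwards.

As the kind of energy changes, the 2-furyl member's reaction energy shifts by +15.5 kcal/mol, the trifluoromethyl member's by +15.3 kcal/mol: the difference goes from -0.9 kcal/mol to -1.1 kcal/mol, a change of 0.2 kcal/mol.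

Within the class (90 counted pairs from 68 reactions), this change of the kind of energy shifts a reaction energy by 15.7 kcal/mol and the difference within a pair by 0.4 kcal/mol, median sizes; in eight pairs out of ten the difference changes by at most 0.8 kcal/mol; for the 57 pairs that can be ranked in electronic energy, the ranking in free energy is the same in 54, reversed in none and too close to call in 3; the pairs counted for the class include this pair.

In the case of one more pair from this class, the difference in electronic energy is kept as the estimate in free energy, with 0.8 kcal/mol either way covering eight cases out of ten; of the 57 ranked pairs the ranking survives in 54; one reaction energy alone shifts by 15.7 kcal/mol in the median, at least double the 0.4 kcal/mol of a difference; the 0.8 kcal/mol reflects how the differences scatter, not how accurate the harmonic treatment is.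

This pair's own difference changes by 0.2 kcal/mol between the two settings, within the rule's 0.8 kcal/mol; and a ranking is possible in free energy (the trifluoromethyl member lower) but not in electronic energy.

How often such an estimate holds was counted on some computed cases of the class; for further cases it may hold less often.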